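Bonds to make and break, read straight off the drawing: `CC(=O)O/[CH:2]=[CH:9]/[CH:1]=[CH2:6].C[C:4](c1ccco1)=[S:8]>>CC(=O)O[C@@H:2]1[CH:9]=[CH:1][CH2:6][S:8][C@@:4]1(C)c1ccco1`. As drawn, from left to right, this step is a hetero-Diels-Alder reaction of a diene with a thiocarbonyl compound. C2-C4 forms and C6-S8 forms: those are the two new bonds on the product side. No atom leaves its partner anywhere, so the list of broken bonds stays empty, and what goes is double-bond character. C4-S8 drops to a single bond, C2-C9 drops to a single bond and C1-C6 drops to a single bond, while C9-C1 rises to a double bond. Now the molecules, for my own reference. On the left is `[CH2:6]=[CH:1]/[CH:9]=[CH:2]/OC(C)=O`, an open chain of four carbons running C2, C9, C1, C6. C2 carries an acetoxy group through its oxygen, plus one hydrogen, and the double bond at C2 is drawn trans. C6 is a bare methylene end. The partner is `C[C:4](=[S:8])c1ccco1`, where C4 is double-bonded to the sulfur S8 and also carries a methyl group and a furan ring, attached through the ring carbon next to the furan oxygen. On the right stands `CC(=O)O[C@@H:2]1[CH:9]=[CH:1][CH2:6][S:8][C@@:4]1(C)c1ccco1`, with one new ring of six atoms: C2, C9, C1, C6, S8, C4. Sulfur is the one heteroatom in that ring. C6 is a methylene between C1 and S8. C2 keeps its acetoxy group and hydrogen, and C4 keeps its methyl group and furan ring, with the two centres bonded to each other. Both are drawn with a defined configuration.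

Each reaction energy is taken between the separate, relaxed molecules of the two sides; the geometries come from B3LYP-D3(BJ)/def2-SVP and stay the same at both levels; the comparison is of electronic energies in the gas phase. From M06-2X/def2-TZVP to ωB97M-V/def2-TZVP this step's reaction energy goes from -31.1 kcal/mol to -34.9 kcal/mol: the reaction energy shifts by -3.8 kcal/mol. Within the class, over 160 counted steps, the median shift is -2.8 kcal/mol, with eight of ten between -4.3 kcal/mol and -1.4 kcal/mol; among those counted, this step lies inside that span. As to a further step of the class, the reaction energy at ωB97M-V/def2-TZVP is estimated as the one at M06-2X/def2-TZVP less 2.8 kcal/mol, give or take 1.5 kcal/mol, that span's farthest reach from its median; the margin tells how well the one level can stand in for the other in this class, not how accurate either is; 1.5 kcal/mol of margin on a median of 2.8 kcal/mol is more than half: what carries to a further step is the direction of the shift more than its size. Applied to this step, the rule turns -31.1 kcal/mol into -33.9 kcal/mol (less 2.8 kcal/mol); the calculation at ωB97M-V/def2-TZVP has -34.9 kcal/mol, 1.0 kcal/mol away, inside the margin; if the 2.8 kcal/mol is left out, the gap comes to 3.8 kcal/mol.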